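`C[O:15][C:6](=[O:9])[CH2:7][NH:1][CH3:14]>>[NH:1]([CH2-:14])[CH2+:7].[O+:9]#[C-:6].C[OH:15]` is the first reaction, `[H]/N=C(/OC[CH3:5])[C:3]#[N:2]>>[H]/N=C1/OC[CH2:5]/[C:3]1=[N:2]\[H]` the second reaction. Do the two barriers keep their order and their distance from each other on the way from electronic energy to free energy?

The reactant of the first reaction, `C[O:15][C:6](=[O:9])[CH2:7][NH:1][CH3:14]`, is an open chain with a secondary amine at one end and a methyl ester at the other. The amine nitrogen N1 bears one hydrogen, the methyl carbon C14 and the methylene carbon C7. C7 is bonded to the carbonyl carbon C6, which carries the doubly bonded oxygen O9 and the methoxy oxygen O15. H14 is one of the three hydrogens on C14. Read along the chain, H14, C14, N1, C7, C6 and O15 stand in a row of six atoms, and O9 is a branch on C6. Three bonds of this chain break: C14-H14 breaks, C6-O15 breaks and C7-C6 breaks. One bond forms: O15-H14 forms, which puts the hydrogen from the methyl group on the methoxy oxygen. Three molecules stand at the end. Methanol, `C[OH:15]`, holds O15 and H14. Carbon monoxide, `[O+:9]#[C-:6]`, holds C6 and O9 and is drawn with a triple bond and two formal charges. The third fragment, `[NH:1]([CH2-:14])[CH2+:7]`, keeps N1 and its hydrogen between two methylene ends, C7 drawn with a positive formal charge and C14 with a negative one. At the transition state six of the seven named atoms form a ring, and a bond that changes lies outside it.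

The reactant of the second reaction, `[H]/N=C(/OC[CH3:5])[C:3]#[N:2]`, has one carbon that holds three groups: an imine nitrogen with a hydrogen, an ethoxy group and a cyano group. C3 is the cyano carbon and N2 its nitrogen. C5 is the terminal carbon of the ethoxy group, and H5 is one of its three hydrogens. Here C5-H5 breaks, N2-H5 forms and C5-C3 forms. The hydrogen moves from the methyl end to the cyano nitrogen, and the carbon that it left bonds to the cyano carbon. The triple bond between C3 and N2 in the reactant is drawn as a double bond in the product, `[H]/N=C1/OC[CH2:5]/[C:3]1=[N:2]\[H]`. This product is a ring of five atoms: the oxygen, its methylene carbon, C5, C3 and the carbon that held the three groups. Two carbon-nitrogen double bonds stand outside the ring on neighbouring ring carbons, and each of these nitrogens bears a hydrogen. At the transition state the reacting atoms form a ring of four atoms.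

Read side by side, the drawings have several things in common. Each reaction starts from a single open-chain molecule that holds an alkoxy oxygen and nitrogen. In each a hydrogen leaves a methyl carbon and ends on a heteroatom, oxygen in the first reaction and nitrogen in the second reaction. Each transition state contains a ring of reacting atoms. The drawings also differ in many places. The first reaction has a carbonyl group and a saturated amine; the second reaction has an imine and a cyano group. In the first reaction three bonds break and one forms; in the second reaction one breaks and two form. The first reaction divides the chain into fragments, two of them drawn with formal charges; the second reaction keeps every atom in one ring compound drawn uncharged. Counted by molecules, the first reaction turns one molecule into three, the second reaction one into one; in both a hydrogen is among the atoms whose bonds form or break.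

How high is each barrier, kind of energy by kind of energy?

The level is ωB97M-V/def2-TZVP on geometries from B3LYP-D3(BJ)/def2-SVP in the gas phase throughout; each barrier is counted from the minimum at the reactant end of the path. Temperature 298.15 K; zero-point and thermal terms from the frequencies at B3LYP-D3(BJ)/def2-SVP. From electronic energy to free energy, the first reaction's barrier in kcal/mol reads 87.2, 80.5 (zero-point energy added), 81.2 (enthalpy), 79.6 (free energy, harmonic, 1 atm), 79.8 (free energy, low modes after Grimme, 1 M). The barrier of the second reaction, kind by kind, in kcal/mol: 89.6 (electronic energy), 86.0 (with zero-point energy), 85.4 (enthalpy), 87.2 (free energy, harmonic, 1 atm), 86.8 (free energy, low modes after Grimme, 1 M).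

What does the zero-point energy do to each barrier? In the calculation, zero-point energy shifts the first reaction's barrier by -6.7 kcal/mol and the second reaction's by -3.6 kcal/mol; 3.1 kcal/mol lies between the two steps, and the lower one is the first reaction's. What comes with the step from enthalpy to free energy? From enthalpy to free energy (harmonic, 1 atm) the second reaction's barrier shifts by +1.8 kcal/mol and the first reaction's by -1.6 kcal/mol; 3.4 kcal/mol lies between the two steps, and the higher one is the second reaction's. How does each zero-point step stand among other computed reactions of its kind? Set against a wide body of computed reactions, the first reaction's zero-point step, -6.7 kcal/mol, lies below the first tenth of the 1,588 computed reactions in which one molecule ends as more: median -4.2 kcal/mol, first and last tenth -6.1 kcal/mol and -2.3 kcal/mol. In its own class, the second reaction's zero-point step, -3.6 kcal/mol, lies between the first and the last tenth of the 5,363 computed reactions in which one molecule stays one: median -2.2 kcal/mol, first and last tenth -3.9 kcal/mol and -0.9 kcal/mol. What does the change of standard state do? A move of the standard state from 1 atm to 1 M changes neither free-energy barrier: one species goes in and one saddle point comes out in each reaction. From one end of the series to the other, in electronic energy the second reaction's barrier is the higher by 2.4 kcal/mol, in free energy (low modes after Grimme, 1 M) by 7.0 kcal/mol: the gap has grown by 4.6 kcal/mol. Finally, the zero-point step is the lower for the reaction whose molecule ends as more, as in 73 of 100 pairs of this kind.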